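The bonds to be made in `O=[C:8]=[CH2:2].C[Si](C)(C)[C:5](C)=[C:4]=O>>C[Si](C)(C)[C@:5]1(C)[C:8](=O)[CH2:2][C:4]1=O` are C2-C4 and C8-C5. As drawn, from left to right, this step is a [2+2] cycloaddition of two ketenes to a cyclobutane-1,3-dione. One partner, `[CH2:2]=[C:8]=O`, is the unsubstituted ketene: C8 carries the oxygen and is double-bonded to C2, a methylene end with two hydrogens. The other partner, `C[C:5](=[C:4]=O)[Si](C)(C)C`, is a disubstituted ketene: C4 carries the oxygen and is double-bonded to C5, and C5 bears a methyl group and a trimethylsilyl group. The new bond C2-C4 links the methylene end to the carbonyl carbon of the silylated ketene. The new bond C8-C5 links the carbonyl carbon of the unsubstituted ketene to the carbon that bears silicon. C2-C8 drops to a single bond. C5-C4 drops to a single bond. In the product, `C[C:5]1([Si](C)(C)C)[C:8](=O)[CH2:2][C:4]1=O`, these four carbons make up a four-membered ring in which C2 and C5 are each bonded to both C8 and C4. Every barrier is taken from the separated molecules; all barriers rest on electronic energies from B3LYP-D3(BJ)/def2-SVP; the geometries are those optimised in the gas phase, and a solvent model enters by single-point energies on them. For this step a barrier of 24.7 kcal/mol in the gas phase stands beside one of 19.9 kcal/mol in a conductor-like polarizable continuum model of acetonitrile, and the shift is -4.8 kcal/mol. Across the 45 steps counted in this class, the same change of medium shifts the barrier by -4.7 kcal/mol in the median, and by -6.5 kcal/mol to -3.3 kcal/mol in eight of ten; this step, itself counted, lies within that span. Where a further step of this class comes in, take 4.7 kcal/mol off its barrier in the gas phase to estimate the one in the conductor-like model of acetonitrile, the margin being 1.8 kcal/mol (so far does the span reach from its median); what the margin covers is the shift's spread among the counted steps, not a model's error. Worked through for this step, 24.7 kcal/mol less 4.7 kcal/mol equals 20.0 kcal/mol; in the conductor-like model of acetonitrile the calculation finds 19.9 kcal/mol, and that leaves 0.1 kcal/mol, inside the margin; had nothing been taken off, 4.8 kcal/mol would lie between the two.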